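A methoxy group and a hydrogen sit on the terminal carbon of one ketene, and a methyl and an isopropyl group sit on the terminal carbon of the other: `CO[CH:3]=[C:9]=O.CC(C)[C:1](C)=[C:7]=O>>CO[C@H:3]1[C:9](=O)[C@@:1](C)(C(C)C)[C:7]1=O`. As drawn, from left to right, this step is a [2+2] cycloaddition of two ketenes to a cyclobutane-1,3-dione. Methoxyketene, `CO[CH:3]=[C:9]=O`, is a chain of C3, C9 and an oxygen joined by two cumulated double bonds. C3 carries the methoxy oxygen and one hydrogen, while C9 is bonded to C3 and its oxygen alone. The partner, `CC(C)[C:1](C)=[C:7]=O`, has the chain of C1, C7 and an oxygen, again with two cumulated double bonds. C1 carries the methyl group and the isopropyl group and has no hydrogen, while C7 is bonded to C1 and its oxygen alone. Two bonds form, C3-C7 and C9-C1, and each joins the substituted carbon of one ketene to the carbonyl carbon of the other. C3-C9 drops to a single bond, and C1-C7 drops to a single bond. The carbon-oxygen double bonds at C9 and C7 are drawn on both sides of the arrow, and the bonds from C3 to the methoxy oxygen and from C1 to its two alkyl groups also stand unchanged. Nothing leaves, so every atom of both reactants is present in the product, `CO[C@H:3]1[C:9](=O)[C@@:1](C)(C(C)C)[C:7]1=O`. New in it is a four-membered carbon ring that runs C3, C9, C1, C7, in which each ketene supplies two adjacent ring atoms and the two ketone carbons lie between C3 and C1. C3 now bears the methoxy group, one hydrogen and two ring bonds. C1 now bears the methyl group, the isopropyl group and two ring bonds, and both atoms are drawn as stereocentres with a defined configuration. B3LYP-D3(BJ)/def2-SVP, gas phase, for energies, geometries and harmonic frequencies alike; in this class two molecules meet at the saddle point, and both barriers count from the separated molecules. The energy that vibrations keep at absolute zero, the zero-point energy, differs between starting point and saddle point: that difference is added. This reaction's barrier: 12.2 kcal/mol in electronic energy, 13.2 kcal/mol with zero-point energy; the correction is +1.0 kcal/mol. Four in five of 99 counted reactions of the class show a correction from +0.7 kcal/mol to +1.7 kcal/mol, median +1.2 kcal/mol. Adding 1.2 kcal/mol to the electronic barrier of each of these reactions gave the one with zero-point energy to within 0.5 kcal/mol in at least four cases in five: the margin to keep. For this reaction the sum is 13.4 kcal/mol, the computed barrier 13.2 kcal/mol: a gap of 0.2 kcal/mol, inside the margin.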